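Look first at what sits on the reacting atoms in `COc1ccccc1[C:9]#[C:1][C@H:4](C)[O:5][CH:6]=[CH2:7]>>COc1ccccc1[C:9]([CH2:7][CH:6]=[O:5])=[C:1]=[CH:4]C`. C9, one end of the triple bond, carries an aryl ring with a methoxy group on the ring position beside the attachment point. C1, the other end of the triple bond, is joined to C4, and C4 carries a methyl group, a hydrogen and O5. O5 in turn carries a vinyl group made of C6 and C7.

Reading across the arrow, C7-C9 is the new bond and O5-C4 breaks. The reacting atoms form a ring of six atoms: C9, C1, C4, O5, C6 and C7. In the drawing, C6-O5 rises to a double bond, C4-C1 rises to a double bond and C7-C6 drops to a single bond, while C1-C9 goes from triple to double. The product carries an aldehyde at C6 and an allene running from C9 through C1 to C4.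

The step drawn here, read from left to right, is a propargyl Claisen-type [3,3]-sigmatropic rearrangement to an allene.

In the computed transition state, the group on the carbon losing its bond to oxygen is pseudo-equatorial: seen along the breaking bond, it lies farther than that carbon's hydrogen from the carbon beyond the oxygen; the pseudo-axial arrangement was not computed, so this barrier is that of the pseudo-equatorial arrangement alone and is not shown to be the reaction's lowest.

From the structures alone, one would start from the barrier of a related rearrangement with an allyl partner. The forecaster reasoned that the alkyne must bend at C9 and C1 toward an allene shape, and that this should cost a little. The forecaster thought the methyl group on C4 would help slightly on the side of the breaking bond. It judged that the aryl ring on C9 would have a small net effect. The forecaster concluded that the barrier should land slightly above the allyl case.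

For the energy of the whole step, the forecaster reasoned that a vinyl ether carbon-oxygen single bond and a carbon-carbon double bond would give way to a strong carbonyl double bond and a new carbon-carbon single bond. It expected the allene to eat some of that gain, and it thought the aryl ring would lose full conjugation with a linear alkyne. The forecaster concluded that the step should still run moderately downhill.

For the energies, the level is ωB97M-V/def2-TZVP//B3LYP-D3(BJ)/def2-SVP in the gas phase and the energies are given in electronic energy, unless something else is named; a barrier is counted from the reactant at its lowest located minimum. The calculation finds a 32.9 kcal/mol barrier in electronic energy above the reactant at its lowest located minimum at ωB97M-V/def2-TZVP//B3LYP-D3(BJ)/def2-SVP in the gas phase. The blind forecast of 32.0 kcal/mol for the barrier in electronic energy above the reactant at its lowest located minimum at ωB97M-V/def2-TZVP//B3LYP-D3(BJ)/def2-SVP in the gas phase came out 0.9 kcal/mol too low, which counts as a hit.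

Zero-point energy brings in the next figure, a 31.0 kcal/mol barrier in electronic energy with zero-point energy above the reactant at its lowest located minimum at ωB97M-V/def2-TZVP//B3LYP-D3(BJ)/def2-SVP in the gas phase. Enthalpy gives a 30.7 kcal/mol barrier in enthalpy above the reactant at its lowest located minimum at ωB97M-V/def2-TZVP//B3LYP-D3(BJ)/def2-SVP in the gas phase. The harmonic treatment of free energy gives a 32.8 kcal/mol barrier in free energy (harmonic, 1 atm) above the reactant at its lowest located minimum at ωB97M-V/def2-TZVP//B3LYP-D3(BJ)/def2-SVP in the gas phase.

The treatment of low modes after Grimme gives each vibration an entropy between that of a harmonic oscillator and that of a free rotor, the softer the vibration the closer to the rotor, while zero-point energy and enthalpy stay harmonic. That treatment yields a 31.9 kcal/mol barrier in free energy (low modes after Grimme, 1 atm) above the reactant at its lowest located minimum at ωB97M-V/def2-TZVP//B3LYP-D3(BJ)/def2-SVP in the gas phase. The other standard state brings a 32.8 kcal/mol barrier in free energy (harmonic, 1 M) above the reactant at its lowest located minimum at ωB97M-V/def2-TZVP//B3LYP-D3(BJ)/def2-SVP in the gas phase and a 31.9 kcal/mol barrier in free energy (low modes after Grimme, 1 M) above the reactant at its lowest located minimum at ωB97M-V/def2-TZVP//B3LYP-D3(BJ)/def2-SVP in the gas phase.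

Now keep the structures and change the method. On the geometries optimised at B3LYP-D3(BJ)/def2-SVP, the saddle point's and those of the minima on both sides, the barrier in electronic energy above the reactant at its lowest located minimum in the gas phase comes to 26.7 kcal/mol at B3LYP-D3(BJ)/def2-SVP, 28.4 kcal/mol at B3LYP/6-31G(d), 25.6 kcal/mol at B3LYP-D3(BJ)/def2-TZVP and 32.9 kcal/mol at ωB97M-V/def2-TZVP. Set against B3LYP-D3(BJ)/def2-SVP, B3LYP/6-31G(d)//B3LYP-D3(BJ)/def2-SVP raises the barrier, counted from the reactant at its lowest located minimum, by 1.7 kcal/mol, both in electronic energy in the gas phase. Set against B3LYP-D3(BJ)/def2-SVP, B3LYP-D3(BJ)/def2-TZVP//B3LYP-D3(BJ)/def2-SVP lowers the barrier, counted from the reactant at its lowest located minimum, by 1.1 kcal/mol, both in electronic energy in the gas phase.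

Solvent comes last. Going from the gas phase to a conductor-like polarizable continuum model of acetonitrile at B3LYP-D3(BJ)/def2-SVP, in electronic energy, moves the barrier, counted from the reactant at its lowest located minimum, by 0.2 kcal/mol, which counts as about the same, and going from the gas phase to the SMD (solvation model based on density) continuum model of acetonitrile at B3LYP-D3(BJ)/def2-SVP, in electronic energy, moves the barrier, counted from the reactant at its lowest located minimum, by 0.2 kcal/mol, which counts as about the same. Going from the gas phase to a conductor-like polarizable continuum model of toluene at B3LYP-D3(BJ)/def2-SVP, in electronic energy, moves the barrier, counted from the reactant at its lowest located minimum, by 0.1 kcal/mol, which counts as about the same, and going from the gas phase to the SMD (solvation model based on density) continuum model of toluene at B3LYP-D3(BJ)/def2-SVP, in electronic energy, moves the barrier, counted from the reactant at its lowest located minimum, by 0.1 kcal/mol, which counts as about the same.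

That leaves where the step leads. The path ends with a -18.0 kcal/mol reaction energy in electronic energy between the minima at the two ends of the path at ωB97M-V/def2-TZVP//B3LYP-D3(BJ)/def2-SVP in the gas phase. The geometry's own method gives a -19.1 kcal/mol reaction energy in electronic energy between the minima at the two ends of the path at B3LYP-D3(BJ)/def2-SVP in the gas phase. The separated molecules show a -18.6 kcal/mol reaction energy in electronic energy between the separate, relaxed molecules of the two sides at ωB97M-V/def2-TZVP//B3LYP-D3(BJ)/def2-SVP in the gas phase. The blind forecast of -12.0 kcal/mol for the reaction energy in electronic energy between the separate, relaxed molecules of the two sides at ωB97M-V/def2-TZVP//B3LYP-D3(BJ)/def2-SVP in the gas phase came out 6.6 kcal/mol too high.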